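A: The step as drawn is `CCSc1c(c[n:3]c2c(cnn12)CC)C(=O)OCC.[CH2:1]([Br:9])C=C>>c1c(C(=O)OCC)c(SCC)n2ncc(CC)c2[n+:3]1[CH2:1]C=C.[Br-:9]`. N3 sits in the six-membered ring and carries no substituent. It is bonded to a ring carbon bearing hydrogen and to a fusion carbon. The ring carbon bearing hydrogen is bonded in turn to the carbon that holds the ethyl ester group. The fusion carbon is bonded to the carbon with the ethyl group in the five-membered ring.

B: What lies across the ring from N3?

A: A carbon bearing sulfur, and the sulfur carries an ethyl group. That carbon is bonded to the fusion nitrogen.

B: And the other partner?

A: C1 is a methylene carbon, bonded to Br9 and to the vinyl group.

In kind, the step is a halide displacement at carbon by a pyridine-type nitrogen.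

B: Which bonds change, then?

A: N3-C1 forms and C1-Br9 breaks. The product ring has a formal positive charge on N3, and bromide stands alone as the anion.

B: How long are those two bonds at the saddle point, and what are the reference lengths on each side?

A: The reactant has C1-Br9 at 1.96 Å at the reactant end of the path. The computed saddle point has lengths of 1.93 Å for N3-C1 and 2.59 Å for C1-Br9 in the transition state. The product has an N3-C1 separation of 1.48 Å at the product end of the path.

B: What are their bond orders at the saddle point?

A: For this step, the charges and the Wiberg bond orders are from GFN2-xTB. The transition state has a bond order of 0.38 for N3-C1 in the transition structure and a bond order of 0.41 for C1-Br9.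

B: Which partner gives electrons?

A: In the calculation, the substrate has given up charge at the saddle point, and the allyl bromide has taken up charge at the saddle point.

B: How high is the barrier?

A: Energies and structures were obtained with the neural network potential OrbMol v2. Here, energies are gas-phase electronic energy, measured from the two partners' complex, unless said otherwise. For this step the computation shows a barrier of 31.1 kcal/mol. The path was traced from a single initial conformer. The potential approximates ωB97M-V/def2-TZVPD.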